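On the left of `C1CC1[N+:4](=[CH2:7])[O-:8].CCC[C:9]#[C:3]C>>CCC[C:9]1=[C:3](C)[CH2:7][N:4](C2CC2)[O:8]1`, N4 carries a cyclopropyl ring and a formal positive charge, C7 is a bare methylene end bonded to N4, and O8, with the formal negative charge, is bonded to N4 too. In the alkyne, C9 bears a propyl chain and C3 a methyl group, so the two ends of the triple bond carry different groups. The right side pairs C7 with C3 and O8 with C9: C7-C3 and O8-C9 are the new bonds. C7-N4 drops to a single bond, and C3-C9, triple on the left, stands as a double bond on the right.

The step drawn here, read from left to right, is a 1,3-dipolar cycloaddition of a nitrone to an alkyne.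

Before any energy is trusted, a sceptic asks where the structures come from. The saddle point and the minima on both sides were optimised at B3LYP-D3(BJ)/def2-SVP in the gas phase, and at the saddle point the reacting atoms form a ring of five atoms. Every other level here is a single point on those structures. How high is that saddle point? How much energy separates the two sides? And does either answer depend on the level applied to these structures?

Unless something else is named, an energy here is an electronic energy at B3LYP-D3(BJ)/def2-SVP in the gas phase and a barrier is counted from the separated molecules. For the climb, the calculation gives a barrier of 11.0 kcal/mol in electronic energy above the separated molecules at B3LYP-D3(BJ)/def2-SVP in the gas phase. The two sides are separated by a reaction energy of -48.8 kcal/mol in electronic energy between the separate, relaxed molecules of the two sides at B3LYP-D3(BJ)/def2-SVP in the gas phase.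

What does a different basis set make of the same structures? Single points at B3LYP-D3(BJ)/6-31G(d) yield a barrier of 10.3 kcal/mol in electronic energy above the separated molecules at B3LYP-D3(BJ)/6-31G(d)//B3LYP-D3(BJ)/def2-SVP in the gas phase. For the whole step, the answer is a reaction energy of -50.6 kcal/mol in electronic energy between the separate, relaxed molecules of the two sides at B3LYP-D3(BJ)/6-31G(d)//B3LYP-D3(BJ)/def2-SVP in the gas phase. Set beside the geometry's own level, with B3LYP-D3(BJ)/def2-SVP as the reference, B3LYP-D3(BJ)/6-31G(d)//B3LYP-D3(BJ)/def2-SVP moves the barrier, counted from the separated molecules, by no more than 0.7 kcal/mol, in electronic energy in the gas phase: the two values count as about the same.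

Now keep the basis set of the optimisation and ask what ωB97X-D/def2-SVP gives. The climb comes out as a barrier of 13.6 kcal/mol in electronic energy above the separated molecules at ωB97X-D/def2-SVP//B3LYP-D3(BJ)/def2-SVP in the gas phase. The two sides stand at a reaction energy of -54.5 kcal/mol in electronic energy between the separate, relaxed molecules of the two sides at ωB97X-D/def2-SVP//B3LYP-D3(BJ)/def2-SVP in the gas phase. Against the reference, with B3LYP-D3(BJ)/def2-SVP as the reference, ωB97X-D/def2-SVP//B3LYP-D3(BJ)/def2-SVP gives a barrier, counted from the separated molecules, that is 2.6 kcal/mol higher, in electronic energy in the gas phase.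

What happens at ωB97X-D/6-311+G(d,p), with its other basis set? Here the saddle point stands at a barrier of 16.1 kcal/mol in electronic energy above the separated molecules at ωB97X-D/6-311+G(d,p)//B3LYP-D3(BJ)/def2-SVP in the gas phase. The step as a whole comes to a reaction energy of -49.0 kcal/mol in electronic energy between the separate, relaxed molecules of the two sides at ωB97X-D/6-311+G(d,p)//B3LYP-D3(BJ)/def2-SVP in the gas phase. The shift needs stating too: with B3LYP-D3(BJ)/def2-SVP as the reference, ωB97X-D/6-311+G(d,p)//B3LYP-D3(BJ)/def2-SVP gives a barrier, counted from the separated molecules, that is 5.1 kcal/mol higher, in electronic energy in the gas phase.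

One level remains to be asked, ωB97M-V/def2-TZVP. Its single points put the saddle point at a barrier of 15.8 kcal/mol in electronic energy above the separated molecules at ωB97M-V/def2-TZVP//B3LYP-D3(BJ)/def2-SVP in the gas phase. For the two sides, they yield a reaction energy of -50.4 kcal/mol in electronic energy between the separate, relaxed molecules of the two sides at ωB97M-V/def2-TZVP//B3LYP-D3(BJ)/def2-SVP in the gas phase. Measured on these same structures, with B3LYP-D3(BJ)/def2-SVP as the reference, ωB97M-V/def2-TZVP//B3LYP-D3(BJ)/def2-SVP gives a barrier, counted from the separated molecules, that is 4.8 kcal/mol higher, in electronic energy in the gas phase.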